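The bonds to make and to break carry their atom labels in the reaction as drawn: `[O:6]=[CH2:7].CO[CH:1]([NH2:3])[CH2:5]N>>[H]/[N:3]=[CH:1]/OC.N[CH2:5][CH2:7][OH:6]`. This step is classed by the bonds that change in it: a carbon-carbon bond forms, a hydrogen-oxygen bond forms, a carbon-carbon bond breaks, a hydrogen-nitrogen bond breaks, a carbon-nitrogen single bond becomes a double bond and a carbon-oxygen double bond becomes a single bond; the other members are steps that start from two molecules, taken from a public data set and computed anew, that share this pattern. Membership goes by the changing bonds and by which of them share an atom, not by what else the molecules bear; the largest member has 10 non-hydrogen atoms.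

Formaldehyde, `[CH2:7]=[O:6]`, has a double bond between C7 and O6 and two hydrogens on C7. Its partner, `CO[CH:1]([NH2:3])[CH2:5]N`, is a diamine on a two-carbon chain. C1 carries a methoxy group, one hydrogen and the amino nitrogen N3, whose two hydrogens include H3. C5 is a methylene carbon with an amino group of its own. Two bonds form: C7-C5 joins the formaldehyde carbon to that methylene carbon, and O6-H3 puts a hydrogen on the oxygen. Two bonds break: C5-C1 cuts the chain of the diamine, and H3-N3 takes that hydrogen off the nitrogen. C1-N3 rises to a double bond, and C7-O6 drops to a single bond. The reacting atoms C5, C7, O6, H3, N3 and C1 form a ring of six atoms at the saddle point. One product, `[H]/[N:3]=[CH:1]/OC`, is an imidate in which N3 bears a single hydrogen. The other, `NCCO`, is aminoethanol, whose new carbon-carbon bond links the carbon bearing the amino group to the carbon bearing the new hydroxyl group.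

Measured from the separated molecules, the two barriers share one level, B3LYP-D3(BJ)/def2-SVP, which also gave geometries and harmonic frequencies; each gas counts as ideal, 1 atm, 298.15 K; in this class two molecules meet at the saddle point. Zero-point energy, thermal enthalpy and entropy all change on the way up; the first two changes, and minus the temperature times the third, make the electronic barrier a free energy of activation. A correction of +11.0 kcal/mol leads from this step's barrier of 54.0 kcal/mol in electronic energy to 65.0 kcal/mol in free energy. By itself the entropy term is +11.5 kcal/mol: two molecules that moved freely are one unit at the saddle point, and that motion is now vibration. 92 steps counted for the class: a median correction of +11.3 kcal/mol, four in five between +9.6 kcal/mol and +12.6 kcal/mol; this step's correction lies inside that range. To estimate a further step of this class, add 11.3 kcal/mol to its electronic barrier and expect to be within 1.7 kcal/mol, as for at least four in five counted steps. Here: 54.0 kcal/mol plus 11.3 kcal/mol makes 65.3 kcal/mol, against 65.0 kcal/mol computed: 0.3 kcal/mol apart, inside the margin. B3LYP-D3(BJ)/def2-SVP puts this step's electronic barrier too low: on the same geometries ωB97M-V/def2-TZVP gives 66.6 kcal/mol.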